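What does the barrier of this step come to, and how does the number depend on its starting point and on the level of theory? In `C[Si](C)(C)[C@H:6]([CH2:8][CH:7]=[CH2:9])[C:5](F)=[CH2:4]>>C[Si](C)(C)/[CH:6]=[C:5](\F)[CH2:4][CH2:9][CH:7]=[CH2:8]`, the trimethylsilyl group sits on C6 and the fluorine sits on the neighbouring C5. C5 is doubly bonded to C4, while C6 is joined through C8 to C7, which is doubly bonded to C9. The step drawn here, read from left to right, is a Cope rearrangement. The C6-C8 bond breaks and the new C9-C4 bond forms in the same step. C6-C5 and C7-C8 rise to double bonds, while C9-C7 and C5-C4 drop to single bonds. The reacting atoms form a ring of six atoms, a chair at the transition state.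

From these structures, the forecaster expected a barrier somewhat below that of the unsubstituted rearrangement. The forecaster reasoned that polarizable silicon on C6 should lower the barrier by stabilising partial radical or cationic character as C6-C8 weakens. The forecaster judged the influence of the fluorine on C5 to be weaker and mixed. For the energy of the whole step, the forecaster argued that a terminal alkene should become a more substituted internal alkene bearing silicon, and it thought this change favourable. The product would then lie somewhat below the reactant.

The level is ωB97M-V/def2-TZVP//B3LYP-D3(BJ)/def2-SVP in the gas phase, the energies are given in electronic energy and a barrier is counted from the reactant at its lowest located minimum, unless something else is named. The calculation gives a 35.8 kcal/mol barrier above the reactant at its lowest located minimum, in electronic energy at ωB97M-V/def2-TZVP//B3LYP-D3(BJ)/def2-SVP in the gas phase. The blind forecast of 30.0 kcal/mol for the barrier in electronic energy above the reactant at its lowest located minimum at ωB97M-V/def2-TZVP//B3LYP-D3(BJ)/def2-SVP in the gas phase turned out 5.8 kcal/mol too low.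

The count can also begin at another point, and that start yields a 35.9 kcal/mol barrier above the minimum at the reactant end of the path, in electronic energy at ωB97M-V/def2-TZVP//B3LYP-D3(BJ)/def2-SVP in the gas phase.

The next question is the level of theory. Across the levels, one set of structures, the saddle point and the minima on both sides as optimised at B3LYP-D3(BJ)/def2-SVP, gives a barrier in electronic energy above the reactant at its lowest located minimum in the gas phase of 30.4 kcal/mol at B3LYP-D3(BJ)/def2-SVP, 34.2 kcal/mol at M06-2X/6-31G(d), 36.4 kcal/mol at ωB97X-D/def2-TZVP and 35.8 kcal/mol at ωB97M-V/def2-TZVP. With B3LYP-D3(BJ)/def2-SVP as the reference, M06-2X/6-31G(d)//B3LYP-D3(BJ)/def2-SVP gives a barrier, counted from the reactant at its lowest located minimum, that is 3.8 kcal/mol higher, in electronic energy in the gas phase. In the same comparison, with B3LYP-D3(BJ)/def2-SVP as the reference, ωB97X-D/def2-TZVP//B3LYP-D3(BJ)/def2-SVP gives a barrier, counted from the reactant at its lowest located minimum, that is 6.0 kcal/mol higher, in electronic energy in the gas phase.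

Last comes where the step leads. The step ends with a reaction energy that comes to -3.4 kcal/mol between the reactant and the product, each at its lowest located minimum, in electronic energy at ωB97M-V/def2-TZVP//B3LYP-D3(BJ)/def2-SVP in the gas phase. The path has a reaction energy that comes to -3.3 kcal/mol between the minima at the two ends of the path, in electronic energy at ωB97M-V/def2-TZVP//B3LYP-D3(BJ)/def2-SVP in the gas phase. The optimised geometries carry a reaction energy that comes to -3.5 kcal/mol between the minima at the two ends of the path, in electronic energy at B3LYP-D3(BJ)/def2-SVP in the gas phase. The blind forecast of -4.0 kcal/mol for the reaction energy in electronic energy between the reactant and the product, each at its lowest located minimum at ωB97M-V/def2-TZVP//B3LYP-D3(BJ)/def2-SVP in the gas phase turned out 0.6 kcal/mol too low, which counts as a hit.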